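`CC(=O)O[CH2:4][CH2:2][S@:1](C)=[O:7]`

What becomes of the bonds H4-O7, H4-C4 and C2-S1 in `CC(=O)O[CH2:4][CH2:2][S@:1](C)=[O:7]>>CC(=O)O[CH:4]=[CH2:2].C[S:1][OH:7]`? As drawn, from left to right, this step is a sulfoxide syn elimination.

What is the reactant? `CC(=O)O[CH2:4][CH2:2][S@:1](C)=[O:7]` is an ester of acetic acid: its alkoxy oxygen stands on C4, which also carries H4 and another hydrogen and is joined to C2. C2 is a methylene carbon bonded to S1, the stereogenic sulfur, which bears a methyl group and O7.

Which bonds change? H4 passes from C4 to O7: H4-C4 breaks and H4-O7 forms. C2-S1 breaks in the same step, C4-C2 rises to a double bond, and S1-O7 drops to a single bond.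

What comes out? Two molecules: `[CH2:2]=[CH:4]OC(C)=O`, vinyl acetate, with the acetoxy oxygen on C4 of the new double bond and C2 as a methylene end; and `C[S:1][OH:7]`, methanesulfenic acid, in which S1 carries the methyl group and O7, and O7 carries the former H4.

No structure was relaxed in a solvent model: each such model acts on the gas-phase geometries as they are; all barriers rest on electronic energies from B3LYP-D3(BJ)/def2-SVP; every barrier is taken from the reactant at its lowest located minimum. From a conductor-like polarizable continuum model of acetonitrile to the SMD (solvation model based on density) continuum model of acetonitrile this step's barrier goes from 29.2 kcal/mol to 28.5 kcal/mol; that makes a shift of -0.7 kcal/mol.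

With 96 steps of this class counted, the median shift of the barrier is -0.8 kcal/mol; eight of ten lie between -1.0 kcal/mol and -0.4 kcal/mol; this step is one of the counted; it lies within that span.

As for a further step of this class, the class's rule gives that step's barrier in the SMD model of acetonitrile as the one in the conductor-like model of acetonitrile less 0.8 kcal/mol, plus or minus 0.4 kcal/mol, the span's greatest distance from the median; the margin takes up the spread of the shift: how near a continuum model comes to a real solvent is another matter. With this step's own numbers the rule reads 29.2 kcal/mol less 0.8 kcal/mol, or 28.4 kcal/mol; in the SMD model of acetonitrile the calculation finds 28.5 kcal/mol, and that leaves 0.1 kcal/mol, inside the margin; without the 0.8 kcal/mol of the rule the gap is 0.7 kcal/mol. On the same geometries the more reliable ωB97M-V/def2-TZVP puts this step's gas-phase barrier 11.7 kcal/mol higher than B3LYP-D3(BJ)/def2-SVP does.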